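In `CCOC(=O)C[C:8]#[CH:1]` the two alkyne carbons differ in what they carry: C1 bears a hydrogen, and C8 bears a methylene group that leads on to the ethyl ester group. That methylene group stands between C8 and the carbonyl carbon. In `[CH2:6]=[N+:7]=[N-:9]` the chain has three heavy atoms: C6 is a methylene end with two hydrogens, N7 in the middle has the formal positive charge, and N9 at the other end has the formal negative charge.

As drawn, the step runs `[CH2:6]=[N+:7]=[N-:9].CCOC(=O)C[C:8]#[CH:1]>>CCOC(=O)C[C:8]1=[CH:1][N:9]=[N:7][CH2:6]1`.

Two bonds form, C6-C8 and N9-C1, and C8, C1, N9, N7 and C6 close a ring of five atoms. C6-N7 drops to a single bond. C8-C1, a triple bond in the alkyne, is a double bond in the ring, and the ester side chain stays on C8.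

The step drawn here, read from left to right, is a 1,3-dipolar cycloaddition of a diazo compound to an alkyne.

How high is the barrier of this step? From which starting point is it counted, and how far does the number move when the energy comes from another level of theory?

Start with the height. Here the level is ωB97M-V/def2-TZVP//B3LYP-D3(BJ)/def2-SVP in the gas phase, energies are told in electronic energy and a barrier is measured from the separated molecules, save where something else is named. The calculation finds a barrier of 16.0 kcal/mol at ωB97M-V/def2-TZVP//B3LYP-D3(BJ)/def2-SVP in the gas phase, in electronic energy, above the separated molecules for the saddle point.

From which other point can the count start? The path itself begins at a minimum, the complex of the two partners, and that minimum is a starting point of its own. For the same saddle point the climb comes out as a barrier of 19.9 kcal/mol at ωB97M-V/def2-TZVP//B3LYP-D3(BJ)/def2-SVP in the gas phase, in electronic energy, above the complex of the two partners.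

How far apart do the two starting points lie at the level of the geometries? Counted from the complex of the two partners the barrier in electronic energy at B3LYP-D3(BJ)/def2-SVP in the gas phase is 6.0 kcal/mol higher than counted from the separated molecules. The depth of the complex is no sharp number here: in a double-zeta basis close partners borrow each other's basis functions, and that lowers both the complex and the transition state by a few kcal/mol against the separated molecules.

Now the structures stay as they are and the energy alone changes its level. What does each level give for the climb from the separated molecules? One set of structures, the saddle point and the minima on both sides as optimised at B3LYP-D3(BJ)/def2-SVP, gives a barrier in electronic energy above the separated molecules in the gas phase of 12.1 kcal/mol at B3LYP-D3(BJ)/def2-SVP, 16.2 kcal/mol at B3LYP/6-31G(d), 13.9 kcal/mol at M06-2X/6-31G(d) and 16.0 kcal/mol at ωB97M-V/def2-TZVP.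

Two of these levels can be set against the level of the geometries. In the first comparison, with B3LYP-D3(BJ)/def2-SVP as the reference, B3LYP/6-31G(d)//B3LYP-D3(BJ)/def2-SVP gives a barrier, counted from the separated molecules, that is 4.1 kcal/mol higher, in electronic energy in the gas phase. In the second, with B3LYP-D3(BJ)/def2-SVP as the reference, M06-2X/6-31G(d)//B3LYP-D3(BJ)/def2-SVP gives a barrier, counted from the separated molecules, that is 1.8 kcal/mol higher, in electronic energy in the gas phase.

Where does the step lead, once the ring has closed? The step has a -51.0 kcal/mol reaction energy at B3LYP-D3(BJ)/def2-SVP in the gas phase, in electronic energy, between the minima at the two ends of the path. The step has a -54.4 kcal/mol reaction energy at ωB97M-V/def2-TZVP//B3LYP-D3(BJ)/def2-SVP in the gas phase, in electronic energy, between the minima at the two ends of the path.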